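`c1ccc([C@H:4]2[CH:5]=[CH:1][CH2:2]2)nc1>>c1ccc(/[CH:4]=[CH:5]/[CH:1]=[CH2:2])nc1`

`c1ccc(C[C@H:4]2[CH:5]=[CH:1][CH2:2]2)cc1>>c1ccc(C/[CH:4]=[CH:5]/[CH:1]=[CH2:2])cc1`

The two reactions shown share their class: either one, taken from left to right as drawn, is an electrocyclic ring opening of a cyclobutene.

The single change between the two structures is the group on C4: a 2-pyridyl ring in the 2-pyridyl member, a benzyl group in the benzyl member. On the left-hand side of each reaction stands a four-membered carbon ring, running C4, C5, C1, C2 and back to C4, with a double bond between C5 and C1 and a methylene at C2. On the right-hand side stands an open diene chain of the same four carbons, with C2 as its methylene end. The bond changes are common to both reactions. C4-C2 breaks, and the ring is gone. C4-C5 rises to a double bond, C1-C2 rises to a double bond, and C5-C1 drops to a single bond.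

In both members the group sits on an atom whose bonds change. On the left-hand side C4 is a ring atom bonded to C5 and C2; on the right-hand side it is the chain end opposite C2. In the 2-pyridyl member, the ring carbon next to the ring nitrogen is bonded directly to C4. In the benzyl member, a methylene is bonded to C4 and carries the phenyl ring, which stands one atom removed from C4.

In the solvent model no structure is relaxed again: reactants and products stand as optimised in the gas phase; which member has the lower, that is the more negative, reaction energy is said only for differences above 1.0 kcal/mol; the level B3LYP-D3(BJ)/def2-SVP and electronic energy are common to the four reaction energies; one definition serves both members: right-hand side less left-hand side, taken between the reactant and the product, each at its lowest located minimum.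

Taken in the gas phase, the reaction energy is -18.0 kcal/mol in the 2-pyridyl member's case and -12.9 kcal/mol in the benzyl member's: a difference of 5.1 kcal/mol, and the 2-pyridyl member lies lower.

In a conductor-like polarizable continuum model of acetonitrile the reaction energy of the 2-pyridyl member is -18.7 kcal/mol and that of the benzyl member -13.7 kcal/mol; the 2-pyridyl member's reaction energy is the lower of the two, by 5.0 kcal/mol.

The difference, the benzyl member's reaction energy less the 2-pyridyl member's, is itself a reaction energy: that of a formal exchange, the benzyl member's reaction run forwards and the 2-pyridyl member's run backwards.

Putting the conductor-like model of acetonitrile in place of the gas phase shifts the 2-pyridyl member's reaction energy by -0.7 kcal/mol and the benzyl member's by -0.8 kcal/mol; that takes the difference from +5.1 kcal/mol to +5.0 kcal/mol: a change of 0.1 kcal/mol.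

For 177 pairs from 120 reactions of the class, one reaction energy shifts by 0.6 kcal/mol and a pair's difference by 0.3 kcal/mol (median sizes); in eight pairs out of ten the difference changes by 0.7 kcal/mol at most; for the 114 pairs that can be ranked in the gas phase, the ranking in the conductor-like model of acetonitrile is the same in 107, reversed in none and too close to call in 7; this pair is part of that count.

On a further pair from this class, no correction is applied: the difference in the gas phase is taken over in the conductor-like model of acetonitrile, and eight times out of ten that misses by 0.7 kcal/mol or less; of the 114 ranked pairs the ranking survives in 107; the 0.3 kcal/mol of a difference compares with 0.6 kcal/mol for a reaction energy on its own: at least double; the accuracy of the continuum model is not what these counts test.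

This pair's own difference changes by 0.1 kcal/mol between the two settings, within the rule's 0.7 kcal/mol; the ranking is the same both times: the 2-pyridyl member lies lower in the gas phase and in the conductor-like model of acetonitrile.

How often such an estimate holds was counted on some computed cases of the class; for further cases it may hold less often.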